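`COC(=O)c1ccc([N:9]2[CH2:1][CH2:4][C:6]2=O)cc1`

We have two bonds to take apart on this board: C4-C6 breaks, and C1-N9 breaks. Two further bonds change their order: C4-C1 rises to a double bond, and N9-C6 rises to a double bond. Let us write the whole change out as `COC(=O)c1ccc([N:9]2[CH2:1][CH2:4][C:6]2=O)cc1>>COC(=O)c1ccc([N:9]=[C:6]=O)cc1.[CH2:1]=[CH2:4]`. The ring on the left has four atoms, and the ester group on the benzene ring is drawn unchanged on both sides. As drawn, from left to right, this step is a [2+2] cycloreversion of a beta-lactam to an alkene and an isocyanate.

So we have one saddle point to talk about, and we have some questions to put to it. How high does it stand above the reactant? When one of us says "the barrier", which kind of energy does that person mean? Where along the path does the count begin? Let us fix our convention before we write down any energy. Unless something else is named, an energy here is an electronic energy at ωB97M-V/def2-TZVP on geometries from B3LYP-D3(BJ)/def2-SVP in the gas phase, and a barrier is counted from the reactant at its lowest located minimum.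

We begin with the bare electronic energy, where the step has a barrier of 60.8 kcal/mol in electronic energy above the reactant at its lowest located minimum at ωB97M-V/def2-TZVP//B3LYP-D3(BJ)/def2-SVP in the gas phase. Now we bring in the zero-point energy, and the same saddle point has a barrier of 57.4 kcal/mol in electronic energy with zero-point energy above the reactant at its lowest located minimum at ωB97M-V/def2-TZVP//B3LYP-D3(BJ)/def2-SVP in the gas phase. We can also write this line as a shift: going from electronic energy to electronic energy with zero-point energy at B3LYP-D3(BJ)/def2-SVP in the gas phase lowers the barrier, counted from the reactant at its lowest located minimum, by 3.5 kcal/mol.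

Enthalpy is next on the board. The enthalpy of activation is the difference in enthalpy between the saddle point and the reactant, with vibrational and thermal energy included. For our ring, the calculation finds a barrier of 57.9 kcal/mol in enthalpy above the reactant at its lowest located minimum at ωB97M-V/def2-TZVP//B3LYP-D3(BJ)/def2-SVP in the gas phase. As a shift, going from electronic energy to enthalpy at B3LYP-D3(BJ)/def2-SVP in the gas phase lowers the barrier, counted from the reactant at its lowest located minimum, by 2.9 kcal/mol.

Free energy takes the next line, and here we write a barrier of 56.2 kcal/mol in free energy (harmonic, 1 atm) above the reactant at its lowest located minimum at ωB97M-V/def2-TZVP//B3LYP-D3(BJ)/def2-SVP in the gas phase. Written as a shift, going from electronic energy to free energy (harmonic, 1 atm) at B3LYP-D3(BJ)/def2-SVP in the gas phase lowers the barrier, counted from the reactant at its lowest located minimum, by 4.6 kcal/mol. The low modes get their own treatment in the line below, which carries a barrier of 56.7 kcal/mol in free energy (low modes after Grimme, 1 atm) above the reactant at its lowest located minimum at ωB97M-V/def2-TZVP//B3LYP-D3(BJ)/def2-SVP in the gas phase. The matching shift is plain enough: going from electronic energy to free energy (low modes after Grimme, 1 atm) at B3LYP-D3(BJ)/def2-SVP in the gas phase lowers the barrier, counted from the reactant at its lowest located minimum, by 4.1 kcal/mol.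

Now we turn to the standard state. With harmonic modes, the new line carries a barrier of 56.2 kcal/mol in free energy (harmonic, 1 M) above the reactant at its lowest located minimum at ωB97M-V/def2-TZVP//B3LYP-D3(BJ)/def2-SVP in the gas phase. With the low modes after Grimme, our last free-energy line has a barrier of 56.7 kcal/mol in free energy (low modes after Grimme, 1 M) above the reactant at its lowest located minimum at ωB97M-V/def2-TZVP//B3LYP-D3(BJ)/def2-SVP in the gas phase.

That leaves the starting point of the count. One molecule stands on the left of our arrow, so there are no two partners to separate. The path has a minimum at its reactant end, and this is a starting point of its own. Counting from there, we write a barrier of 60.8 kcal/mol in electronic energy above the minimum at the reactant end of the path at ωB97M-V/def2-TZVP//B3LYP-D3(BJ)/def2-SVP in the gas phase.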